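A: Look at the reactant as drawn, `C[C:5](C)([CH:9]=O)[CH2:8][OH:3]`. C5 is a quaternary carbon. It bears two methyl groups, the aldehyde carbon C9 and the methylene carbon C8, and C8 bears the hydroxyl oxygen O3.

B: And the same molecule labelled for the other channel?

A: `C[C:5](C)([CH:9]=O)[CH2:8]O`. In that channel, H8 is the name for a hydrogen on C8.

B: What does each channel do with these atoms?

A: In both, C5-C9 breaks, and C5-C8 rises to a double bond. In channel 2, C8-O3 breaks and C9-O3 forms, which gives `[CH2:8]=[C:5](C)C` and `O=[CH:9][OH:3]`. In channel 1, C8-H8 breaks and C9-H8 forms, which gives `CC(C)=CO` and `C=O`.

B: So the fork lies in what C8 hands to C9. The reacting atoms form a ring of four atoms at either transition state. What would one expect from the structures alone?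

A: The forecaster reasoned that hydrogen should bridge poorly in a four-centre arrangement. It reasoned that the lone pairs on oxygen could support C9 while the bond from the methylene carbon to oxygen loosens. The forecaster judged the alkene and the acid to be the more stable pair of products, and it expected the enol and its partner to offer little pull. The methyl groups on C5 were thought to help both channels alike. The forecaster expected that channel 2 would have the lower barrier, and it guessed a gap between the two.

B: Name the convention for the energies.

A: Here what follows is electronic energy at B3LYP-D3/TZVP in the gas phase wherever nothing else is named, with each barrier counted from the reactant as the data set optimised it on its own. The energies are the RGD1 data set's own, at B3LYP-D3/TZVP; the set assigned each saddle point to its reaction with a trained classifier and reports no path followed from any of them at a DFT level; bond orders and charges are ours, at B3LYP-D3(BJ)/def2-SVP on the data set's geometries.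

B: The ranking, then?

A: The blind forecast that channel 2 would have the lower barrier holds: the barrier in electronic energy at B3LYP-D3/TZVP in the gas phase (above the reactant as the data set optimised it on its own) on channel 2, 59.7 kcal/mol, is lower than that on channel 1, 68.7 kcal/mol.

B: And the size of the gap?

A: On that, the blind forecast of 10.0 kcal/mol for the gap by which channel 2 would lie below the other, both barriers taken in electronic energy at B3LYP-D3/TZVP in the gas phase (above the reactant as the data set optimised it on its own), came out 1.0 kcal/mol too large, which counts as a hit.

B: Now the geometries. What does the saddle point of channel 2 look like?

A: The optimised structure has C9-O3 at 1.63 Å and C5-C9 at 1.85 Å and C8-O3 at 1.96 Å at the transition state of channel 2.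

B: Lengths alone do not tell me how far each bond has changed.

A: For that, by bond order is meant the Wiberg bond order in the IAO basis, at B3LYP-D3(BJ)/def2-SVP on the data set's geometries. In channel 2, C8-O3 has made 61% of its change in bond order at the transition state of channel 2, and C9-O3 has made 56% of its change in bond order.

B: How do the two bonds to oxygen compare?

A: C8-O3 and C9-O3 are about equally far along at the transition state of channel 2.

B: And the carbon-carbon bond there?

A: C5-C9 has made 45% of its change in bond order at the transition state of channel 2, and at the transition state of channel 2, C8-O3 is further along than C5-C9.

B: Turn to channel 1.

A: Its saddle point shows C9-H8 at 1.24 Å and C8-H8 at 1.71 Å and C5-C9 at 1.70 Å at the transition state of channel 1. For the two bonds to hydrogen, C8-H8 has made 77% of its change in bond order, and C9-H8 has made 69% of its change in bond order.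

B: What of C5-C9 in this channel?

A: C5-C9 has made 27% of its change in bond order. C8-H8 is further along than C5-C9 at the transition state of channel 1, and C9-H8 is further along than C5-C9 at the transition state of channel 1.

B: Where do the two transition states stand between the two sides?

A: The transition state is central in both channels.

B: And the reaction energies?

A: The reaction energy in electronic energy at B3LYP-D3/TZVP in the gas phase (between the molecules of the two sides, each as the data set optimised it on its own) on channel 1, 27.7 kcal/mol, is higher than that on channel 2, 6.6 kcal/mol.

B: Give me the difference between the barriers once more, plainly.

A: In the calculation, the barrier in electronic energy at B3LYP-D3/TZVP in the gas phase (above the reactant as the data set optimised it on its own) of channel 2 lies 9.0 kcal/mol below that of channel 1.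

B: What may be said of the outcome?

A: No winner is named among these channels: the data set holds further channels from this reactant that are not told here.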